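`C1CCC([C@@H:4]([CH:5]=[CH2:7])[S:1][C:2]#[N:6])C1>>C1CCC(/[CH:4]=[CH:5]/[CH2:7][N:6]=[C:2]=[S:1])C1`

`FC(F)(F)c1ccc([C@H:4]([CH:5]=[CH2:7])[S:1][C:2]#[N:6])cc1>>FC(F)(F)c1ccc(/[CH:4]=[CH:5]/[CH2:7][N:6]=[C:2]=[S:1])cc1`

One class holds both reactions shown: taken from left to right as drawn, either one is a [3,3]-sigmatropic rearrangement of an allylic cyanate or thiocyanate to an isocyanate or isothiocyanate.

Same in both: three chain carbons, C4, C5 and C7, and a thiocyanate unit of S1, C2 and N6. Left-hand side, either member: an allylic thiocyanate, with S1 on C4, a vinyl group of C5 and C7 also on C4, and N6 at the end of the cyano group on C2. Right-hand side, either member: an allylic isothiocyanate, with N6 on C7 and S1 as the terminal atom.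

Bond changes, the same for both members. N6-C7 forms and S1-C4 breaks. C4-C5 rises to a double bond, and C5-C7 drops to a single bond. C2-S1 rises to a double bond, and N6-C2 is triple on the left and double on the right. C4 is a stereocentre on the left and an alkene carbon on the right, where the drawing gives a trans double bond.

The one thing changed from member to member is the group on C4. In the cyclopentyl member it is a saturated five-membered carbon ring. In the 4-(trifluoromethyl)phenyl member it is a benzene ring with a trifluoromethyl group on the ring carbon opposite the attachment point. On both sides of each reaction, the ring is attached directly to C4, an atom whose bonds change. The trifluoromethyl group stands further off, across the ring.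

The reaction energies compared come from the single level B3LYP-D3(BJ)/def2-SVP, for the gas phase; reaction energies are ranked with their signs, the more negative being the lower, and not ranked at 1.0 kcal/mol or less apart; a reaction energy is, for both members, the difference between the reactant and the product, each at its lowest located minimum, left-hand side subtracted from right-hand side; the four numbers rest on the structures optimised at B3LYP-D3(BJ)/def2-SVP, on which the harmonic frequencies are computed at the same level; the conditions behind a free energy are an ideal gas at 1 atm for each molecule, and 298.15 K.

Taken in electronic energy, the reaction energy is -12.3 kcal/mol in the cyclopentyl member's case and -17.6 kcal/mol in the 4-(trifluoromethyl)phenyl member's; the difference comes to 5.3 kcal/mol, and the lower value belongs to the 4-(trifluoromethyl)phenyl member.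

The reaction energies in free energy are -12.8 kcal/mol (the cyclopentyl member) and -16.4 kcal/mol (the 4-(trifluoromethyl)phenyl member); the difference comes to 3.6 kcal/mol, and the lower value belongs to the 4-(trifluoromethyl)phenyl member.

The difference, the 4-(trifluoromethyl)phenyl member's reaction energy less the cyclopentyl member's, is itself a reaction energy: that of a formal exchange, the 4-(trifluoromethyl)phenyl member's reaction run forwards and the cyclopentyl member's run backwards.

The cyclopentyl member's reaction energy shifts by -0.5 kcal/mol between electronic energy and free energy; the 4-(trifluoromethyl)phenyl member's shifts by +1.2 kcal/mol; the difference between the two changes by 1.7 kcal/mol, from -5.3 kcal/mol to -3.6 kcal/mol.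

In this class, where 205 pairs of 147 reactions are counted, signs aside, the median is 0.6 kcal/mol for a reaction energy's shift and 0.7 kcal/mol for a difference's change, and 1.3 kcal/mol bounds the change in eight pairs out of ten; 151 pairs can be ranked in electronic energy, and in free energy the ranking is unchanged in 121, reversed in none and lost, as too close, in 30; this pair is part of that count.

On a further pair from this class, take the difference as it stands in electronic energy and use that value in free energy: eight pairs out of ten stay within 1.3 kcal/mol; in 121 of the 151 ranked pairs the lower member stays the same; for a single reaction energy the median shift, 0.6 kcal/mol, is not above the 0.7 kcal/mol by which a difference changes; whether the harmonic treatment is right in itself, these counts do not say.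

The rule, applied to this pair, misses by 1.7 kcal/mol, outside the 1.3 kcal/mol allowed; in electronic energy as in free energy, the lower reaction energy belongs to the 4-(trifluoromethyl)phenyl member.

How often such an estimate holds was counted on some computed cases of the class; for further cases it may hold less often.

The electronic reaction energies are better taken from ωB97M-V/def2-TZVP, which on the same geometries gives -4.4 kcal/mol for the cyclopentyl member and -8.1 kcal/mol for the 4-(trifluoromethyl)phenyl member.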